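`[CH:8]#[N+:3][O-:6].C[CH:9]=[S:7]`

Question: when the group on C8 is varied in the addition of a C8-N3-O6 chain to an S7-C9 double bond, which quantity changes along with the barrier?

The position that varies is the group on C8, and five groups are tried there: hydrogen, methyl, bromo, chloro and vinyl. The hydrogen member is drawn as `[CH:8]#[N+:3][O-:6].C[CH:9]=[S:7]>>C[C@@H:9]1[O:6][N:3]=[CH:8][S:7]1`. The partner that varies is `C#[N+][O-]` here, `CC#[N+][O-]` with methyl, `[O-][N+]#CBr` with bromo, `[O-][N+]#CCl` with chloro and `C=CC#[N+][O-]` with vinyl; the other molecule is `CC=S` throughout.

All five members share the same bond changes. C8-S7 is a new bond, and O6-C9 is a new bond. S7-C9 drops to a single bond, and C8-N3 goes from a triple bond as drawn to a double bond. At the transition state of every member the reacting atoms form a ring of five atoms: C8, N3, O6, C9 and S7. C9 carries a methyl group in all five.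

What differs sits on C8 itself, the atom that takes up S7. In the product that group stands on a ring atom bonded to both S7 and N3, and O6 lies two bonds from C8 along the chain. The atom joined to C8 sorts the members: hydrogen in one, carbon in methyl and vinyl, halogen in bromo and chloro. The vinyl group also brings a carbon-carbon double bond next to C8.

How high is each barrier, and which other quantity changes with it? What follows is electronic energy at ωB97M-V/def2-TZVP on geometries from B3LYP-D3(BJ)/def2-SVP in the gas phase wherever nothing else is named, with each barrier counted from the separated molecules. The calculation finds that the highest barrier in electronic energy above the separated molecules at ωB97M-V/def2-TZVP//B3LYP-D3(BJ)/def2-SVP in the gas phase in the series is 5.0 kcal/mol, for the hydrogen member. Among the remaining members, the barrier in electronic energy above the separated molecules at ωB97M-V/def2-TZVP//B3LYP-D3(BJ)/def2-SVP in the gas phase for the methyl member, 2.6 kcal/mol, and that for the bromo member, 2.2 kcal/mol, are about the same. Beside them, the barrier in electronic energy above the separated molecules at ωB97M-V/def2-TZVP//B3LYP-D3(BJ)/def2-SVP in the gas phase for the chloro member, 1.2 kcal/mol, is lower than that for the vinyl member, 2.5 kcal/mol. The series covers a range of 3.8 kcal/mol between the lowest and the highest value of the barrier in electronic energy above the separated molecules at ωB97M-V/def2-TZVP//B3LYP-D3(BJ)/def2-SVP in the gas phase in the series.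

What is the reaction energy of each member? With hydrogen on C8 the calculation arrives at a reaction energy for the hydrogen member of -48.6 kcal/mol in electronic energy between the separate, relaxed molecules of the two sides at ωB97M-V/def2-TZVP//B3LYP-D3(BJ)/def2-SVP in the gas phase. Methyl on C8 gives a reaction energy for the methyl member of -48.8 kcal/mol in electronic energy between the separate, relaxed molecules of the two sides at ωB97M-V/def2-TZVP//B3LYP-D3(BJ)/def2-SVP in the gas phase. Vinyl on C8 gives a reaction energy for the vinyl member of -49.8 kcal/mol in electronic energy between the separate, relaxed molecules of the two sides at ωB97M-V/def2-TZVP//B3LYP-D3(BJ)/def2-SVP in the gas phase. Of the two halogen groups, bromo comes with a reaction energy for the bromo member of -55.2 kcal/mol in electronic energy between the separate, relaxed molecules of the two sides at ωB97M-V/def2-TZVP//B3LYP-D3(BJ)/def2-SVP in the gas phase. Chloro comes with a reaction energy for the chloro member of -57.8 kcal/mol in electronic energy between the separate, relaxed molecules of the two sides at ωB97M-V/def2-TZVP//B3LYP-D3(BJ)/def2-SVP in the gas phase. Does the reaction energy go along with the barrier here?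

Among the five members, in every pair that differs in both, the lower barrier in electronic energy above the separated molecules at ωB97M-V/def2-TZVP//B3LYP-D3(BJ)/def2-SVP in the gas phase goes with the lower reaction energy between the separate, relaxed molecules of the two sides; in one further pair the barrier differs though the reaction energy does not.

How long is C8-S7 at the transition state? In rising order of the length of C8-S7 at the transition state: the hydrogen member, 2.45 Å, and the methyl member, 2.48 Å, and the vinyl member, 2.48 Å, about the same; the bromo member, 2.53 Å, and the chloro member, 2.55 Å, about the same. Does the C8-S7 distance go along with the barrier here?

Among the five members, in every pair that differs in both, the lower barrier in electronic energy above the separated molecules at ωB97M-V/def2-TZVP//B3LYP-D3(BJ)/def2-SVP in the gas phase goes with the longer C8-S7 distance at the transition state; in two further pairs the barrier differs though that distance does not.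

How long is O6-C9 at the transition state? In rising order of the length of O6-C9 at the transition state: the methyl member, 2.27 Å, and the vinyl member, 2.30 Å, about the same; the hydrogen member, 2.35 Å; the bromo member, 2.39 Å; the chloro member, 2.43 Å. Does the O6-C9 distance go along with the barrier here?

Among the five members, in four of the six pairs that differ in both, the lower barrier in electronic energy above the separated molecules at ωB97M-V/def2-TZVP//B3LYP-D3(BJ)/def2-SVP in the gas phase goes with the longer O6-C9 distance at the transition state, in the other two with the shorter: the two do not go one way together.

By bond order is meant the Wiberg bond order in the IAO basis, at B3LYP-D3(BJ)/def2-SVP. How far have the two forming bonds come in each member? The transition state is early in all five members. For the hydrogen and vinyl groups, on average the two forming bonds stand at 24% of their change in bond order at the transition state of the hydrogen member, and on average the two forming bonds stand at 24% of their change in bond order at the transition state of the vinyl member. For the two halogen groups, on average the two forming bonds stand at 20% of their change in bond order at the transition state of the bromo member, and on average the two forming bonds stand at 18% of their change in bond order at the transition state of the chloro member. With the methyl group, on average the two forming bonds stand at 25% of their change in bond order at the transition state of the methyl member, and at the transition state of the methyl member, O6-C9 and C8-S7 are about equally far along.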